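In `CC(C)(C)[CH:4]=[N+:5]=[N-:3].C[C:8]#[C:2]Br>>CC(C)(C)[C@@H:4]1[N:5]=[N:3][C:2](Br)=[C:8]1C`, a tert-butyl group and one hydrogen sit on C4 of the diazo compound, and a methyl group and a bromine atom sit on the two ends of the alkyne: the methyl group on C8, the bromine atom on C2. The step drawn here, read from left to right, is a 1,3-dipolar cycloaddition of a diazo compound to an alkyne.

The diazo compound `CC(C)(C)[CH:4]=[N+:5]=[N-:3]` offers a chain of three reacting atoms: C4, N5 and N3. C4 is joined to the quaternary carbon of the tert-butyl group and is double-bonded to N5. N5, the central atom of the chain, carries a formal positive charge and is double-bonded to N3. N3, the terminal nitrogen, carries a formal negative charge and has N5 as its one neighbour. The alkyne `C[C:8]#[C:2]Br` offers two reacting atoms, C8 and C2, joined by a triple bond, and each of them bears one substituent and one bond to the other. The two molecules join end to end: C4 pairs with the methyl-bearing carbon C8, and N3 pairs with the bromine-bearing carbon C2. Two bonds form, C4-C8 and N3-C2. C4-N5 drops to a single bond, and C8-C2 drops to a double bond. N5-N3 is drawn as a double bond on both sides of the arrow. At the saddle point, C4, N5, N3, C2 and C8 form a ring of five atoms.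

The product `C[C:8]1=[C:2](Br)[N:3]=[N:5][C@H:4]1C(C)(C)C` is a neutral ring of five atoms that holds two double bonds, one between the two nitrogens and one between the two former alkyne carbons. C2 now bears N3 beside its bromine atom, and C8 now bears C4 beside its methyl group. C4 now bears four different neighbours, the hydrogen, the tert-butyl group, N5 and C8, and is drawn with one defined configuration.

Both barriers count from the separated molecules, at B3LYP-D3(BJ)/def2-SVP in the gas phase, with geometries and harmonic frequencies of that level; in this class two molecules meet at the saddle point. Vibrations keep half a quantum each even at absolute zero: the zero-point energy; its change on the way to the saddle point goes into the barrier. The barrier goes from 13.5 kcal/mol in electronic energy to 14.7 kcal/mol with zero-point energy: by +1.2 kcal/mol. 227 reactions of the class are counted: their median correction is +0.8 kcal/mol, and four of five run from +0.5 kcal/mol to +1.2 kcal/mol. For a further reaction of the class: its electronic barrier plus 0.8 kcal/mol, margin 0.4 kcal/mol: enough in at least four of five counted reactions. 13.5 kcal/mol plus 0.8 kcal/mol makes 14.3 kcal/mol; computed: 14.7 kcal/mol; the gap, 0.4 kcal/mol, lies inside the margin.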